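`[H]/N=C1\OC[C@@H:4]1[NH2:1]`

Question: how does the hydrogen H4 pass from C4 to N1 in `[H]/N=C1\OC[C@@H:4]1[NH2:1]`, how high is the barrier, and where on the path does the transition state lie?

Start with what is drawn. The reactant is a four-membered ring made of one oxygen and three carbons. C4 is one of the ring carbons. It carries the hydrogen H4 and the amino nitrogen N1, and its two ring neighbours are a methylene carbon and the carbon that bears the exocyclic imino group. The ring oxygen is bonded to that imino carbon and to the methylene carbon, and it has no bond to C4. In the product `N=C1OC[C-:4]1[NH3+:1]` the formal charges are a minus on C4 and a plus on N1. Two bonds change. C4-H4 breaks. N1-H4 forms. C4 and N1 are bonded to each other, so the reacting atoms C4, H4 and N1 make a ring of three atoms at the transition state.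

What would one expect from the structures alone? The forecaster reasoned that a hydrogen shared between two directly bonded atoms would have to sit at an acute angle, so the barrier should be high. It reasoned that the imino group next to C4 could take up some of the negative charge, but that an unscreened pair of charges should leave the product well above the reactant. On this ground the forecaster expected a transition state like the product, with H4 expected to stand closer to N1 than to C4. The forecaster thought that the stretching of C4-H4 would begin before the contact N1-H4 tightens. It expected a single passage with no intermediate, and the barrier was expected to lie somewhat above the reaction energy.

Now the path itself, from the reactant end. For the conventions, the level is B3LYP-D3(BJ)/def2-SVP in the gas phase and the energies are given in electronic energy, unless something else is named; a barrier is counted from the minimum at the reactant end of the path; further, the charges are IAO charges and the bond orders are of Wiberg's kind, in the IAO basis.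

The place to look on the way up is H4 between its two partners: 33% into the stretch of the path in which the bonds change, the electronic energy at B3LYP-D3(BJ)/def2-SVP in the gas phase stands at 63.8 kcal/mol above the minimum at the reactant end of the path; N1-H4 is 1.35 Å long (bond order 0.20), C4-H4 is 1.22 Å long (0.67).

Where is the top? The calculation gives a 74.3 kcal/mol barrier in electronic energy above the minimum at the reactant end of the path at B3LYP-D3(BJ)/def2-SVP in the gas phase. With the second functional on the same geometry it gives a 74.6 kcal/mol barrier in electronic energy above the minimum at the reactant end of the path at ωB97M-V/def2-TZVP//B3LYP-D3(BJ)/def2-SVP in the gas phase. On the height, the blind forecast of 52.0 kcal/mol for the barrier in electronic energy above the minimum at the reactant end of the path at B3LYP-D3(BJ)/def2-SVP in the gas phase came out 22.3 kcal/mol too low.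

For the position, the transition state lies at 63% of the stretch of the path in which the bonds change, and the blind forecast that the transition state would be late holds: judged by how far the bond changes have come, the transition state is late.

Beyond the top, the same two distances and bond orders are what to look at again, now toward the product end: 89% into the stretch of the path in which the bonds change, the electronic energy at B3LYP-D3(BJ)/def2-SVP in the gas phase stands at 68.4 kcal/mol above the minimum at the reactant end of the path; N1-H4 is 1.06 Å long (bond order 0.74), C4-H4 is 1.59 Å long (0.11).

Do the two bonds change one by one? Along the path, C4-H4 reaches half of its change at 52% of the stretch of the path in which the bonds change, and N1-H4 reaches half of its change at 54% of that stretch. On the sequence, the blind forecast that C4-H4 would change before N1-H4 along the path stays open: the calculation does not settle it.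

As for the number of stages, the forecast that the path would run in one stage holds: the path runs in one stage.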